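On seeing `C/[C:2](c1cccc(C(F)(F)F)c1)=[S+:8]\[O-:6].CC(=O)[C:4]#[CH:1]>>CC(=O)[C:4]1=[CH:1][C@:2](C)(c2cccc(C(F)(F)F)c2)[S:8][O:6]1`, the forecaster thought of a dipole with C2 and O6 as its two end atoms, adding across a triple bond. The step drawn here, read from left to right, is a 1,3-dipolar cycloaddition of a sulfine (a thiocarbonyl oxide) to an alkyne. Partner A is `C/[C:2](=[S+:8]\[O-:6])c1cccc(C(F)(F)F)c1`, which bears C2, O6 and S8, and partner B is `[CH:1]#[C:4]C(C)=O`, which bears C1 and C4.

As drawn, C2 carries a methyl group and an aryl ring with a trifluoromethyl group, and it is joined to S8. S8 has a formal positive charge and O6 a formal negative one. In the other molecule, C1 is the terminal alkyne carbon with its hydrogen, and C4 carries the acetyl group. Two bonds must form, C2-C1 and O6-C4, and the atoms C2, C1, C4, O6 and S8 then make up a five-membered ring. C2-S8 drops to a single bond, and C1-C4 is drawn as a double bond in the product.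

The forecaster reasoned that the acetyl group pulls density out of the triple bond and that it leaves the terminal carbon C1 as the most electrophilic site. On partner A the forecaster assumed that C2 carries the nucleophilic character of the dipole. It judged O6 to be a hard and weakly nucleophilic terminus. The bond C2-C1 should then be the more advanced one at the transition state, and O6-C4 should lag. The forecaster expected the carbon-oxygen distance at the transition state to be clearly longer than the carbon-carbon distance. For the barrier the forecaster assumed a modestly reactive dipole and an activated alkyne, and it expected the entropic cost of bringing two molecules together to add to the electronic barrier. The forecaster judged that the dipole should be only partly pyramidalised at the transition state, and it concluded that the saddle point should be central.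

Distances come first. The optimised structure has C2-C1 at 2.09 Å at the transition state. The forecast of 2.20 Å for C2-C1 came out 0.11 Å too long, which counts as a hit. The other new contact has O6-C4 at 2.28 Å. The forecast of 2.42 Å for O6-C4 came out 0.14 Å too long, which counts as a hit. The finished ring has C2-C1 at 1.51 Å at the product end of the path and O6-C4 at 1.36 Å.

The next question concerns the electrons shared across these contacts. By bond order is meant the Wiberg bond order in the IAO basis, by charge the IAO charge, at B3LYP-D3(BJ)/def2-SVP. The two new bonds carry a C2-C1 bond order of 0.41 at the transition state and an O6-C4 bond order of 0.24. The three remaining bonds on the list stand at a C2-S8 bond order of 1.20, a C1-C4 bond order of 2.42 and an S8-O6 bond order of 1.17. C2-C1 stands at 41% of its change in bond order, and O6-C4 stands at 22% of its change in bond order. The two forming bonds have made 32% of their change in bond order on average. The blind forecast that the transition state would be central does not hold: the saddle point is early. The path has a single stage, and along the path C2-C1 changes before O6-C4.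

Charges on the end atoms of the dipole come next. For O6 the path holds a charge of -0.79 e on O6 at the reactant end of the path and a charge of -0.70 e on O6 at the transition state. For C2 it holds a charge of -0.18 e on C2 at the reactant end of the path and a charge of -0.09 e on C2 at the transition state. Across the two molecules the calculation shows a net charge of 0.01 e on partner A at the transition state and a net charge of -0.01 e on partner B at the transition state.

The frontier orbitals belong to the same question. Partner A has the HOMO of partner A at -6.5 eV at B3LYP-D3(BJ)/def2-SVP and the LUMO of partner A at -2.7 eV at B3LYP-D3(BJ)/def2-SVP. Partner B has the HOMO of partner B at -7.4 eV at B3LYP-D3(BJ)/def2-SVP and the LUMO of partner B at -1.8 eV at B3LYP-D3(BJ)/def2-SVP. The gap from the HOMO of partner A to the LUMO of partner B at B3LYP-D3(BJ)/def2-SVP, 4.7 eV, and the gap from the HOMO of partner B to the LUMO of partner A at B3LYP-D3(BJ)/def2-SVP, 4.7 eV, are about the same.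

That leaves the energies. For all that comes now, energies are given in free energy (harmonic, 1 M) at ωB97M-V/def2-TZVP//B3LYP-D3(BJ)/def2-SVP in the gas phase, unless something else is named, and a barrier is counted from the separated molecules. Closing the ring comes with a -36.0 kcal/mol reaction energy in free energy (harmonic, 1 M) between the separate, relaxed molecules of the two sides at ωB97M-V/def2-TZVP//B3LYP-D3(BJ)/def2-SVP in the gas phase. The climb begins with the price of reshaping the two molecules, and the electronic distortion energy of partner B at B3LYP-D3(BJ)/def2-SVP in the gas phase, 9.1 kcal/mol, is smaller than that of partner A, 15.3 kcal/mol. Set against that price stands an electronic interaction energy of -16.2 kcal/mol between the two distorted partners at the transition state at B3LYP-D3(BJ)/def2-SVP in the gas phase. The 15.3 kcal/mol of electronic energy to distort partner A, the 9.1 kcal/mol of electronic energy to distort partner B and the electronic interaction energy of -16.2 kcal/mol between them add up to the barrier of 8.2 kcal/mol in electronic energy above the separated molecules at B3LYP-D3(BJ)/def2-SVP in the gas phase. For the step itself the calculation finally gives a barrier of 29.9 kcal/mol in free energy (harmonic, 1 M) above the separated molecules at ωB97M-V/def2-TZVP//B3LYP-D3(BJ)/def2-SVP in the gas phase. The blind forecast of 23.0 kcal/mol for the barrier in free energy (harmonic, 1 M) above the separated molecules at ωB97M-V/def2-TZVP//B3LYP-D3(BJ)/def2-SVP in the gas phase came out 6.9 kcal/mol too low.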